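`c12c([nH]c(-c3ccc(C(O)=O)c(OC[CH:3]=[CH2:7])[c:1]3)c2C)c(c(-c2ccc(CCCC)cc2)cc1)F`

The bonds to watch in this step are C7-C1 and C7-C3: `c12c([nH]c(-c3ccc(C(O)=O)c(OC[CH:3]=[CH2:7])[c:1]3)c2C)c(c(-c2ccc(CCCC)cc2)cc1)F>>[CH2:7]1[c:1]2c(ccc(c2OC[CH:3]1)C(O)=O)-c1c(C)c2ccc(c(F)c2[nH]1)-c1ccc(CCCC)cc1`. C7-C1 forms, and C7-C3 becomes single. No bond breaks as drawn. The change drawn is an attack of an aryl radical on an allyl group that closes a six-membered ring.

Which groups stand around the reacting atoms? C1 is the radical carbon of the benzene ring. On one side it has the ring carbon carrying the indole, and on the other the ring carbon carrying the allyl ether oxygen. The carboxylic acid sits on the next ring carbon past that oxygen-bearing one. C7 is the terminal methylene of the allyl group, and C3 is the inner alkene carbon. Besides C1, C7 and C3, the new ring takes in the allyl methylene next to oxygen, the ether oxygen and the oxygen-bearing ring carbon. In the product, C3 carries the radical.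

How close do C7 and C1 come at the transition state? How far has the double bond stretched there? The reactant gives the reference, with C7-C3 of length 1.32 Å at the path's start. Set beside that, the computation shows C7-C1 of length 2.33 Å at the transition state and C7-C3 measuring 1.34 Å in the transition state. The finished ring has a C7-C1 separation of 1.51 Å in the path's last minimum and C7-C3 measuring 1.49 Å at the end of the path.

How high is the barrier, and where does the step finish? For both questions, counting starts at the path's first minimum, in gas-phase free energy (Grimme's treatment of low modes, at 298 K and 1 atm). The neural network potential OrbMol v2 produced geometries and energies. This ring closure has an 8.3 kcal/mol barrier. The step comes out with a -34.9 kcal/mol reaction energy between the minima at either end. The path was traced from one starting conformer. The potential aims to copy ωB97M-V in def2-TZVPD.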